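`C#[C:1][C@@H:9](O)[CH:5]=[O:8]`

Which bonds change in this step, and what margin do I keep when I turn to a further step of its kind?

Start with the ring of four atoms at the saddle point, C1, C5, O8 and C9, in which all the bond changes happen, and with the reaction as drawn: `C#[C:1][C@@H:9](O)[CH:5]=[O:8]>>C#[C:1][C@H:5]1[O:8][C@@H:9]1O`. Sorted by what happens to the bonds, this step stands with steps that start from one molecule, from two public data sets, recomputed at one level, in which likewise a carbon-carbon bond forms, a carbon-oxygen bond forms, a carbon-carbon bond breaks and a carbon-oxygen double bond becomes a single bond. For the class it counts which bonds change and which of them share an atom, nothing else in the molecule; no member has more than 10 non-hydrogen atoms.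

The reactant is an open chain of four carbons, with an alkyne at one end and an aldehyde at the other. C9 is an inner carbon of that chain: it bears the hydroxyl group and one hydrogen, and it is joined to C5 and to C1, the inner carbon of the ethynyl group. C5 is the aldehyde carbon, which bears one hydrogen and holds O8 by a double bond. In the step, C9-C1 breaks and C5-C1 forms: the ethynyl group, bonded to C9 in the reactant, is bonded to C5 in the product. C5-O8 drops to a single bond, and C9-O8 forms. New in the product is a three-membered ring of C5, O8 and C9, in which C5 bears the ethynyl group and one hydrogen, and C9 bears the hydroxyl group and one hydrogen. The reactant as drawn has one stereocentre, at C9; the product has two, at C5 and C9.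

The two barriers told here count from the minimum at the reactant end of the path; in this class one molecule passes through the saddle point; all at B3LYP-D3(BJ)/def2-SVP in the gas phase, the geometries and harmonic frequencies too. No vibration is ever at rest; what all of them keep at absolute zero is the zero-point energy, and its change enters the barrier. -1.6 kcal/mol: that is the correction of this step, whose barrier is 65.7 kcal/mol in electronic energy and 64.1 kcal/mol with zero-point energy. Counted over 118 of the class's steps, the correction has a median of -2.3 kcal/mol; the middle four fifths reach from -3.8 kcal/mol to -1.5 kcal/mol; the step told here lies inside that range. The rule to carry over: electronic barrier less 2.3 kcal/mol gives the barrier with zero-point energy, within 1.5 kcal/mol for at least four in five counted steps. 65.7 kcal/mol less 2.3 kcal/mol leaves 63.4 kcal/mol; computed: 64.1 kcal/mol; the gap, 0.7 kcal/mol, lies inside the margin.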